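The structures as drawn show which groups sit on the reacting atoms: `C[C@@](CS(=O)(=O)c1ccc(F)cc1)(c1cn(-c2ccc(C(=O)O)cc2)nn1)[OH:9].CN(C)c1cc[n+:6]([C:4](C)=O)cc1.CC(C)C(=O)[O-:3]>>C[C@@](CS(=O)(=O)c1ccc(F)cc1)(c1cn(-c2ccc(C(=O)O)cc2)nn1)[O:9][C:4](C)=O.CC(C)C(=O)[OH:3].CN(C)c1cc[n:6]cc1`.

O9 is the hydroxyl oxygen of the substrate, and H9 is its hydrogen. The carbon bearing O9 also carries a methyl group, a sulfonylmethyl group and a triazole ring, so it is a tertiary carbinol centre. C4 is the carbonyl carbon of the acetyl group in the acetyl dimethylaminopyridinium. It is bonded to N6, the ring nitrogen with the formal positive charge, and a dimethylamino group sits on the ring position opposite N6. O3 belongs to the carboxylate group of the isobutyrate, which bears the formal negative charge.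

Which bonds have to change? O9-C4 forms and H9-O3 forms, while C4-N6 breaks and O9-H9 breaks.

The change drawn is an acyl transfer from an acyl pyridinium ion to an alcohol, with a carboxylate taking the proton.

What would one expect from these structures? The forecaster had the drawings, the bonds that change, the method and the questions, and no number. The forecaster pictured the reactants in the gas phase as a tightly bound ion pair. It reasoned that the charge stabilised on the carboxylate would raise the barrier. The forecaster argued that the acetyl pyridinium would be a very strong electrophile and that the pyridine would be a good leaving group. It reasoned that charge neutralisation would drive the step. It also thought that the sulfonylmethyl and triazole groups would lower the nucleophilicity of O9. The forecaster weighed these arguments and guessed one figure for the barrier.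

The forecaster expected C4-N6 at the saddle point to be clearly stretched but not fully broken, since the pyridine should leave after the oxygen had bonded considerably. The forecaster reasoned that O9-H9 would be stretched because the carboxylate would be a strong base in the gas phase and O9 would gain acidity as it bonded to C4.

What does the transition state look like? The optimised structure has 2.04 Å for O9-C4 and 1.09 Å for H9-O3 and 1.52 Å for C4-N6 and 1.37 Å for O9-H9 at the saddle. For comparison, the computation yields a C4-N6 length of 1.46 Å at the start of the path and O9-H9 measuring 1.01 Å at the reactant end.

The blind guess of 1.85 Å for C4-N6 at the transition state proved 0.33 Å too long. As for the bond to the proton, the forecast of 1.20 Å for O9-H9 turned out 0.17 Å too short.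

The bond orders are Wiberg's, taken from GFN2-xTB. Around C4, the saddle point shows O9-C4 with a bond order of 0.29 at the saddle and C4-N6 with a bond order of 0.84. Around H9, the same structure shows O9-H9 with a bond order of 0.23 and H9-O3 with a bond order of 0.59.

How high is the barrier? Barriers are counted from the starting minimum, as gas-phase electronic energy; in that minimum the molecules form a single complex. Behind both energies and geometries stands OrbMol v2, a neural network potential. The potential stands in for ωB97M-V/def2-TZVPD. A small network taught on similar steps at the potential's target DFT level corrected the electronic energies. This step faces a 7.4 kcal/mol barrier. The blind guess of 16.0 kcal/mol for the barrier lay 8.6 kcal/mol too high. The start is one located arrangement of the partners, in one conformer, which need not be the lowest.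

Where does the step finish? The calculation puts it at a -15.4 kcal/mol reaction energy from one end of the path to the other, where the products remain together as one complex. Zero-point energy is not part of the electronic energies, and a hydrogen moves in this step. The path ends with the pyridine off the carbon, and a shallow adduct in between cannot be ruled out at the reference level.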